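Which bonds have to be made and broken, between which labelled atoms, in `Br[C:7]1=[CH:5][C@H:9]2CC[C@@H:8]1[C:4]2=[O:2]>>[O+:2]#[C-:4].Br[C:7]1=[CH:8]CC[CH:9]=[CH:5]1`, and what is the barrier of this step?

As drawn, from left to right, this step is a cheletropic loss of carbon monoxide from a cyclic ketone to a diene.

Two bonds have to be broken, C9-C4 and C8-C4, the two single bonds that tie the carbonyl carbon C4 to the ring carbons. Neither product holds a bond between atoms that were unbonded in the ketone; every other change is a change of order between atoms already joined.

The reactant is a bicyclic ketone with seven ring atoms. C9 and C8 are its two bridgeheads, each a stereocentre bearing one hydrogen. Three bridges join them. The first is C4 alone, which carries O2 as the ketone oxygen. The second is the pair C5 and C7, linked by a double bond: C5 bears one hydrogen and is bonded to C9, and C7 bears the bromine atom and is bonded to C8. The third is a pair of unlabelled methylene groups, which take part in none of the bond changes. The two carbon bridges and the bridgeheads make up a six-membered carbon ring, and C4 spans that ring from C9 to C8.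

C4 and O2 end up as a separate molecule, carbon monoxide: C4-O2, a double bond in the ketone, is a triple bond there, with a formal negative charge on C4 and a formal positive charge on O2. The six-membered ring remains as a diene: C9-C5 rises to a double bond, C7-C8 rises to a double bond, and C5-C7 drops to a single bond. The bromine atom stays on C7, now an inner carbon of the diene.

In this class one molecule passes through the saddle point; level, geometries and harmonic frequencies: B3LYP-D3(BJ)/def2-SVP, gas phase; both barriers count from the reactant at its lowest located minimum.

Added here is the change in zero-point energy, the energy that a molecule's vibrations keep even at absolute zero.

This reaction's barrier: 33.3 kcal/mol in electronic energy, 30.8 kcal/mol with zero-point energy; the correction is -2.5 kcal/mol.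

In the 383 reactions counted for this class the median correction is -2.5 kcal/mol, four in five from -2.8 kcal/mol to -2.3 kcal/mol.

Among these reactions a correction of -2.5 kcal/mol brought the electronic barrier to the one with zero-point energy, within a margin of 0.3 kcal/mol, in at least four cases in five.

Here: 30.8 kcal/mol with the median correction, 30.8 kcal/mol by the calculation: 0.0 kcal/mol apart, inside the margin.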